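On the board we have `N#C[C:5]1=[C:2](C2CC2)[O:8][C:3](=[O:9])[C:6]1=[O:4]>>N#C[C:5]([C:2](C1CC1)=[O:8])=[C:6]=[O:4].[C-:3]#[O+:9]`. The left-hand molecule holds a ring of five atoms. C3 sits between the ring oxygen O8 and C6, and it carries O9 as a carbonyl oxygen. C6 carries O4, also as a carbonyl oxygen, and is bonded to C5. C5 bears the cyano group, while C2 bears the cyclopropyl group and closes the ring through O8.

Now compare the two sides of the arrow. Two bonds break, O8-C3 and C3-C6, and this takes C3 out of the ring with O9 still attached. C5-C2 drops to a single bond, O8-C2 rises to a double bond, C6-C5 rises to a double bond, and C3-O9 rises to a triple bond. The step drawn here, read from left to right, is a loss of carbon monoxide from a furan-2,3-dione to an alpha-oxoketene.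

How high is the saddle point between these two ends? And when we quote one height for it, what have we chosen: which starting point, and which level?

Let us fix our convention before any number: energies are given in electronic energy at ωB97M-V/def2-TZVP//B3LYP-D3(BJ)/def2-SVP in the gas phase and a barrier is counted from the reactant at its lowest located minimum, unless something else is named. For our step the calculation finds a 26.3 kcal/mol barrier at ωB97M-V/def2-TZVP//B3LYP-D3(BJ)/def2-SVP in the gas phase, in electronic energy, above the reactant at its lowest located minimum.

Is there another place to start the count? The path has a minimum of its own at the reactant end, and the climb from there comes out as a 26.3 kcal/mol barrier at ωB97M-V/def2-TZVP//B3LYP-D3(BJ)/def2-SVP in the gas phase, in electronic energy, above the minimum at the reactant end of the path.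

Now we keep the structures as they are and turn to the levels: the barrier in electronic energy above the reactant at its lowest located minimum in the gas phase, always with the saddle point and the minima on both sides as optimised at B3LYP-D3(BJ)/def2-SVP, comes to 28.3 kcal/mol at B3LYP-D3(BJ)/def2-SVP, 26.9 kcal/mol at B3LYP-D3(BJ)/6-31G(d), 28.9 kcal/mol at M06-2X/6-31G(d) and 26.3 kcal/mol at ωB97M-V/def2-TZVP. Let us take the shifts one at a time. With B3LYP-D3(BJ)/def2-SVP as the reference, B3LYP-D3(BJ)/6-31G(d)//B3LYP-D3(BJ)/def2-SVP gives a barrier, counted from the reactant at its lowest located minimum, that is 1.4 kcal/mol lower, in electronic energy in the gas phase. On to the next one. With B3LYP-D3(BJ)/def2-SVP as the reference, M06-2X/6-31G(d)//B3LYP-D3(BJ)/def2-SVP moves the barrier, counted from the reactant at its lowest located minimum, by no more than 0.6 kcal/mol, in electronic energy in the gas phase: the two values count as about the same.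

Where does the step lead? The path ends with a 13.0 kcal/mol reaction energy at ωB97M-V/def2-TZVP//B3LYP-D3(BJ)/def2-SVP in the gas phase, in electronic energy, between the minima at the two ends of the path. The calculation also has a 20.3 kcal/mol reaction energy at B3LYP-D3(BJ)/def2-SVP in the gas phase, in electronic energy, between the minima at the two ends of the path.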